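Student: How close can one get to the boat transition state of this rearrangement just by looking at the structures?

Let us start with what the forecaster could see, and what not. It saw the reactant `CN(C)/[CH:1]=[CH:5]/[O:4][CH2:8]/[CH:9]=[CH:7]\C` and the product `CN(C)[C@H:1]([C@@H:7](C)[CH:9]=[CH2:8])[CH:5]=[O:4]`, the list of bonds that change, the method and the medium. It saw no energy, no length and no bond order from the calculation.

The drawn structures tell this much. C1 bears the dimethylamino group and is doubly bonded to C5. C5 is bonded to O4, and O4 to the methylene carbon C8. C8 is bonded to C9, and C9 is doubly bonded to C7, which bears a methyl group. In the product C1-C7 is a new bond and O4-C8 is lost. C5-O4 rises to a double bond and C8-C9 rises to a double bond. C1-C5 drops to a single bond and C9-C7 drops to a single bond. At the transition state the reacting atoms form a ring of six atoms, and the path treated here is the boat.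

Now the forecast. The forecaster reasoned, mistakenly, that the amino group on C1 would push electron density onto that carbon and make it a better nucleophile toward C7; an enamine nitrogen in fact enriches the far carbon, here C5. It expected the supposed push onto C1 to tighten the forming bond somewhat and to keep the breaking bond moderately stretched. The forecaster thought that the methyl group on C7 would slow bond formation only slightly. It expected the forming bond to be still long and the breaking bond to be stretched beyond a normal single bond but not yet dissociated. From this balance the forecaster concluded that the transition state should sit midway between reactant and product. For the energy, the forecaster argued that the boat arrangement would cost extra over a chair, so that the barrier should stay high even with the help expected from the amino group.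

We turn to the geometry of the optimised saddle point, which has a single imaginary frequency of 252i cm-1. For the new bond it shows a C1-C7 distance of 2.69 Å at the transition state. The forecast of 2.20 Å for C1-C7 is 0.49 Å shorter than the calculated value. The bond to oxygen starts from an O4-C8 distance of 1.41 Å at the reactant end of the path, and at the saddle point the calculation finds an O4-C8 distance of 2.13 Å at the transition state. On this length, the forecast of 2.00 Å for O4-C8 is 0.13 Å shorter than the calculated value and counts as a hit.

How far have the two bonds come? A word on the terms: the charges are IAO charges and the bond orders are of Wiberg's kind, in the IAO basis, at B3LYP-D3(BJ)/def2-SVP. By that count, C1-C7 has made 19% of its change in bond order at the transition state, and O4-C8 has made 68% of its change in bond order. On average the two forming and breaking bonds stand at 44% of their change in bond order. As to where the saddle point lies on the path, the blind forecast that the transition state would be central holds: this is a central transition state.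

What remains is the height. For the energies, barriers are counted from the minimum at the reactant end of the path; unless something else is named they are given in electronic energy, in the gas phase, at ωB97M-V/def2-TZVP//B3LYP-D3(BJ)/def2-SVP. The whole step comes with a reaction energy in electronic energy between the minima at the two ends of the path at ωB97M-V/def2-TZVP//B3LYP-D3(BJ)/def2-SVP in the gas phase that comes to -13.3 kcal/mol. The climb to the boat comes out as a 34.0 kcal/mol barrier in electronic energy above the minimum at the reactant end of the path at ωB97M-V/def2-TZVP//B3LYP-D3(BJ)/def2-SVP in the gas phase. The blind forecast of 29.0 kcal/mol for the barrier in electronic energy above the minimum at the reactant end of the path at ωB97M-V/def2-TZVP//B3LYP-D3(BJ)/def2-SVP in the gas phase lies 5.0 kcal/mol under the calculated value.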